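Let us start with what sits on the reacting atoms in the step as drawn: `N#C/[CH:2]=[CH:7]/[CH:4]=[CH2:3].COC(=O)[C:8]#[C:5]C(F)(F)F>>COC(=O)[C:8]1=[C:5](C(F)(F)F)[CH2:3][CH:4]=[CH:7][C@@H:2]1C#N`. On the four-carbon chain, C2 carries the cyano group, and the far end, C3, is a bare methylene end. C7 and C4 lie between them and carry only hydrogen. On the alkyne, C8 carries the ester group and C5 carries the trifluoromethyl group. Reading across the arrow, C3-C5 forms and C2-C8 forms, and the drawn product holds a six-membered ring. Within the chain, C4-C7 rises to a double bond, while C3-C4 and C7-C2 each drop to a single bond. The triple bond C5-C8 drops to a double bond.

The step drawn here, read from left to right, is a Diels-Alder reaction with an alkyne as the dienophile.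

Turning an acyl group about its bond to the alkyne carbon can give more than one saddle point, and only one of them is given here, so its barrier is not shown to be the lowest; in a check of twelve reactions of ester and ketone alkynes (b3lyp-d3bj with def2-svp, three starts each, one group turned) two or three were found, the next about as high as the lowest on ten.

What should a barrier look like from these structures alone? The forecaster judged both partners to be electron-poor. It reasoned that the usual donor-acceptor stabilisation of the transition state would be weak. The forecaster assumed a typical barrier for an alkyne and raised it for the mismatched polarities and for the trifluoromethyl group nearing the diene. On the energy of the whole step, the forecaster reasoned that exchanging a triple bond and two double bonds for two sigma bonds and two double bonds would be strongly exothermic. It expected the lost cyano conjugation to temper that slightly.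

Now we turn to the calculation. What follows is electronic energy at ωB97M-V/def2-TZVP on geometries from B3LYP-D3(BJ)/def2-SVP in the gas phase, with each barrier counted from the separated molecules, wherever nothing else is named. The saddle point sits at a barrier that comes to 14.3 kcal/mol in electronic energy above the separated molecules at ωB97M-V/def2-TZVP//B3LYP-D3(BJ)/def2-SVP in the gas phase. The blind forecast of 23.0 kcal/mol for the barrier in electronic energy above the separated molecules at ωB97M-V/def2-TZVP//B3LYP-D3(BJ)/def2-SVP in the gas phase turned out 8.7 kcal/mol too high.

That figure is one of several for the same saddle point, so let us walk along the kinds of energy. Zero-point energy enters next, and the board now carries a barrier that comes to 15.6 kcal/mol in electronic energy with zero-point energy above the separated molecules at ωB97M-V/def2-TZVP//B3LYP-D3(BJ)/def2-SVP in the gas phase. Going from electronic energy to electronic energy with zero-point energy at B3LYP-D3(BJ)/def2-SVP in the gas phase raises the barrier, counted from the separated molecules, by 1.3 kcal/mol.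

The enthalpy of activation is the heat content of the saddle point minus that of the separated molecules, with vibrational and thermal energy and the pressure-volume term included. We write down a barrier that comes to 14.9 kcal/mol in enthalpy above the separated molecules at ωB97M-V/def2-TZVP//B3LYP-D3(BJ)/def2-SVP in the gas phase. Going from electronic energy to enthalpy at B3LYP-D3(BJ)/def2-SVP in the gas phase moves the barrier, counted from the separated molecules, by 0.6 kcal/mol: the two values count as about the same.

Free energy is the next column, where we find a barrier that comes to 30.6 kcal/mol in free energy (harmonic, 1 atm) above the separated molecules at ωB97M-V/def2-TZVP//B3LYP-D3(BJ)/def2-SVP in the gas phase. Going from electronic energy to free energy (harmonic, 1 atm) at B3LYP-D3(BJ)/def2-SVP in the gas phase raises the barrier, counted from the separated molecules, by 16.3 kcal/mol. Giving the low modes their own treatment yields a barrier that comes to 30.5 kcal/mol in free energy (low modes after Grimme, 1 atm) above the separated molecules at ωB97M-V/def2-TZVP//B3LYP-D3(BJ)/def2-SVP in the gas phase. The change of standard state brings us to a barrier that comes to 28.7 kcal/mol in free energy (harmonic, 1 M) above the separated molecules at ωB97M-V/def2-TZVP//B3LYP-D3(BJ)/def2-SVP in the gas phase. With both changes in place, we have a barrier that comes to 28.7 kcal/mol in free energy (low modes after Grimme, 1 M) above the separated molecules at ωB97M-V/def2-TZVP//B3LYP-D3(BJ)/def2-SVP in the gas phase.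

Now we keep the geometries fixed and change only the method. The barrier in electronic energy above the separated molecules in the gas phase, always with the saddle point and the minima on both sides as optimised at B3LYP-D3(BJ)/def2-SVP, comes to 7.8 kcal/mol at B3LYP-D3(BJ)/def2-SVP, 18.0 kcal/mol at B3LYP/6-31G(d), 7.1 kcal/mol at B3LYP-D3(BJ)/6-31G(d), 12.4 kcal/mol at ωB97X-D/def2-SVP and 14.3 kcal/mol at ωB97M-V/def2-TZVP. We draw one arrow along that row: from B3LYP-D3(BJ)/def2-SVP to B3LYP/6-31G(d)//B3LYP-D3(BJ)/def2-SVP the barrier, counted from the separated molecules, rises by 10.2 kcal/mol; both barriers are in electronic energy in the gas phase. A second arrow goes in beside it: from B3LYP-D3(BJ)/def2-SVP to B3LYP-D3(BJ)/6-31G(d)//B3LYP-D3(BJ)/def2-SVP the barrier, counted from the separated molecules, moves by 0.7 kcal/mol: the two values count as about the same; both barriers are in electronic energy in the gas phase. A third completes the row: from B3LYP-D3(BJ)/def2-SVP to ωB97X-D/def2-SVP//B3LYP-D3(BJ)/def2-SVP the barrier, counted from the separated molecules, rises by 4.6 kcal/mol; both barriers are in electronic energy in the gas phase.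

Where does the step lead? The path ends at a reaction energy of -62.4 kcal/mol in electronic energy between the minima at the two ends of the path at ωB97M-V/def2-TZVP//B3LYP-D3(BJ)/def2-SVP in the gas phase. The geometry's own method gives a reaction energy of -59.6 kcal/mol in electronic energy between the minima at the two ends of the path at B3LYP-D3(BJ)/def2-SVP in the gas phase. The separated molecules show a reaction energy of -66.9 kcal/mol in electronic energy between the separate, relaxed molecules of the two sides at ωB97M-V/def2-TZVP//B3LYP-D3(BJ)/def2-SVP in the gas phase. The blind forecast of -47.0 kcal/mol for the reaction energy in electronic energy between the separate, relaxed molecules of the two sides at ωB97M-V/def2-TZVP//B3LYP-D3(BJ)/def2-SVP in the gas phase turned out 19.9 kcal/mol too high.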